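The reactant `C[c:8]1[cH:7][c:2](O)[n:1][nH:4]1` is a five-membered ring made of C8, C7, C2, N1 and N4. C8 carries a methyl group and sits between C7 and N4. C2 carries a hydroxyl group and sits between C7 and N1. N4 bears a hydrogen atom, and N1 and N4 are joined to each other.

What has to happen to reach `CC12C=C(O)N1N2`? In the labelled reaction `C[c:8]1[cH:7][c:2](O)[n:1][nH:4]1>>C[C:8]12[N:1]([C:2](O)=[CH:7]1)[NH:4]2` one new bond is drawn across the ring: C8-N1 forms. That closes a ring of three atoms, C8, N1 and N4, which shares its C8-N1 edge with a ring of four atoms, C8, N1, C2 and C7. The double bond that remains in the product is drawn between C2 and C7, next to the hydroxyl group.

How costly should this be? The forecaster reasoned that the flat conjugated ring would give up all of its special stabilisation. It reasoned that two small fused rings would be a heavy load for the product. The forecaster thought that no orbital pathway would ease the closure, and it thought that the methyl and hydroxyl groups could not make up for what is given up. The barrier was expected to lie only a little above the energy of the product.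

Where should the top of the path lie, and what form should the path have? The forecaster argued that a product of such high energy should have a transition state that looks like it, with C8 already pyramidal. The forecaster pictured a single bond formation with puckering, and it expected no intermediate and no second phase.

Two conventions are needed now: energies are given in electronic energy at B3LYP-D3(BJ)/def2-SVP in the gas phase, unless something else is named, and a barrier is counted from the minimum at the reactant end of the path; by bond order is meant the Wiberg bond order in the IAO basis, by charge the IAO charge.

How high is the top? The calculation gives a 100.4 kcal/mol barrier in electronic energy above the minimum at the reactant end of the path at B3LYP-D3(BJ)/def2-SVP in the gas phase. On the same geometries it gives a 95.3 kcal/mol barrier in electronic energy above the minimum at the reactant end of the path at ωB97M-V/def2-TZVP//B3LYP-D3(BJ)/def2-SVP in the gas phase. On the height, the blind forecast of 72.0 kcal/mol for the barrier in electronic energy above the minimum at the reactant end of the path at B3LYP-D3(BJ)/def2-SVP in the gas phase came out 28.4 kcal/mol too low.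

Where on the path does this top stand? According to the calculation, the transition state comes at 23% of the stretch of the path in which the bonds change. On its position, the blind forecast that the transition state would be late does not hold: judged by how far the bond changes have come, the transition state is early.

What does the new bond look like just past that place? The thing to watch is the distance between C8 and N1 across the ring. In the calculated path, 27% into the stretch of the path in which the bonds change, the electronic energy at B3LYP-D3(BJ)/def2-SVP in the gas phase stands at 100.3 kcal/mol above the minimum at the reactant end of the path; C8-N1 is 1.88 Å long (bond order 0.49).

What remains to look at is the same contact near the product end, where the ring of three atoms is closing. There, 93% into that stretch the energy stands at 86.1 kcal/mol; C8-N1 is 1.56 Å long (bond order 0.86).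

Does the path show any division on the way? On its form, the blind forecast that the path would run in one stage holds: the path runs in one stage.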